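`C[B:4](C)[C@@H:7]1[CH:2]=[CH:6][CH:9]=[C:5]1C(F)(F)F`

The dimethylboryl group sits on C7 of `C[B:4](C)[C@@H:7]1[CH:2]=[CH:6][CH:9]=[C:5]1C(F)(F)F`, a ring carbon that also bears one hydrogen. The ring holds five carbon atoms. C7 has two ring neighbours. C2 bears only a hydrogen, and C5 bears the trifluoromethyl group. C6 and C9 complete the ring, and the double bonds are drawn at C2-C6 and C9-C5.

Where can the boron go? It can move to either neighbour of C7, and B4-C7 breaks on both paths. The shift away from the group is `C[B:4](C)[C@@H:7]1[CH:2]=[CH:6][CH:9]=[C:5]1C(F)(F)F>>C[B:4](C)[C@H:2]1[CH:7]=[C:5](C(F)(F)F)[CH:9]=[CH:6]1`. Here B4-C2 forms, and the product is `C[B:4](C)[C@@H:2]1[CH:6]=[CH:9][C:5](C(F)(F)F)=[CH:7]1`. On this path C7-C5 rises to a double bond, C6-C9 rises to a double bond, C2-C6 drops to a single bond and C9-C5 drops to a single bond. The shift onto the substituted carbon is `C[B:4](C)[C@H:7]1[CH:2]=[CH:6][CH:9]=[C:5]1C(F)(F)F>>C[B:4](C)[C@@:5]1(C(F)(F)F)[CH:7]=[CH:2][CH:6]=[CH:9]1`. Here B4-C5 forms, and the product is `C[B:4](C)[C:5]1(C(F)(F)F)[CH:7]=[CH:2][CH:6]=[CH:9]1`. On this path C7-C2 rises to a double bond, C9-C6 rises to a double bond, C5-C9 drops to a single bond and C6-C2 drops to a single bond. The reactants drawn for the two paths are mirror images, but either enantiomer can take either path.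

What should separate the two paths? The forecaster reasoned that the receiving carbon would decide. The forecaster argued that the trifluoromethyl group would drain pi density from C5, which is probably mistaken, as such a group usually draws pi density toward the carbon that bears it. In the forecaster's picture, boron would act as the electrophilic partner and would prefer the more electron-rich end. The forecaster thought that the new bond to C5 would be weaker at the transition state. A quaternary C5 bearing both groups would add a further price. The forecaster expected that the shift away from the group would have the lower barrier. The forecaster guessed a size for that gap as well.

The level is ωB97M-V/def2-TZVP//B3LYP-D3(BJ)/def2-SVP in the gas phase and the energies are given in electronic energy, unless something else is named; a barrier is counted from the minimum at the reactant end of the path. The blind forecast that the shift away from the group path would have the lower barrier holds: the barrier in electronic energy above the minimum at the reactant end of the path at ωB97M-V/def2-TZVP//B3LYP-D3(BJ)/def2-SVP in the gas phase on the shift away from the group path, 5.5 kcal/mol, is lower than that on the shift onto the substituted carbon path, 7.8 kcal/mol. On the size of the gap, the blind forecast of 3.5 kcal/mol for the gap by which the shift away from the group path would lie below the other, both barriers taken in electronic energy above the minimum at the reactant end of the path at ωB97M-V/def2-TZVP//B3LYP-D3(BJ)/def2-SVP in the gas phase, came out 1.2 kcal/mol too large, which counts as a hit.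

How do the two paths stand in the calculation? Side by side, the barrier in electronic energy above the minimum at the reactant end of the path at ωB97M-V/def2-TZVP//B3LYP-D3(BJ)/def2-SVP in the gas phase of the shift away from the group path lies 2.3 kcal/mol below that of the shift onto the substituted carbon path. The shift away from the group path is favoured over the shift onto the substituted carbon path, of the paths computed. A second pair of barriers stands beside these. One is a barrier on the shift away from the group path of 6.6 kcal/mol in electronic energy above the minimum at the reactant end of the path at B3LYP-D3(BJ)/def2-SVP in the gas phase. The other is a barrier on the shift onto the substituted carbon path of 8.5 kcal/mol in electronic energy above the minimum at the reactant end of the path at B3LYP-D3(BJ)/def2-SVP in the gas phase.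

Where do the paths end relative to their start? The reaction energy in electronic energy between the minima at the two ends of the path at ωB97M-V/def2-TZVP//B3LYP-D3(BJ)/def2-SVP in the gas phase on the shift onto the substituted carbon path, 1.6 kcal/mol, and that on the shift away from the group path, 1.5 kcal/mol, are about the same.

Where does each saddle point stand? The transition state is central in both paths. The shift away from the group shows 1.79 Å for B4-C2 and 1.83 Å for B4-C7 at the transition state of the shift away from the group path. The shift onto the substituted carbon shows 1.83 Å for B4-C5 and 1.79 Å for B4-C7 at the transition state of the shift onto the substituted carbon path.

The bond orders are of Wiberg's kind, in the IAO basis, at B3LYP-D3(BJ)/def2-SVP. How far has each bond come at these saddle points? B4-C2 has made 60% of its change in bond order at the transition state of the shift away from the group path, and B4-C7 has made 52% of its change in bond order. On the other path, B4-C5 has made 57% of its change in bond order at the transition state of the shift onto the substituted carbon path, and B4-C7 has made 42% of its change in bond order.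

B4-C7 is the one bond that both paths break. B4-C7 at the transition state of the shift away from the group path, 1.83 Å, is longer than that bond at the transition state of the shift onto the substituted carbon path, 1.79 Å. In bond order, the share of its change in bond order that B4-C7 has made at the transition state of the shift onto the substituted carbon path, 42%, is smaller than that at the transition state of the shift away from the group path, 52%.

Does the share of change made by B4-C7 at the transition state go along with the barrier here?

In this pair the lower barrier in electronic energy above the minimum at the reactant end of the path at ωB97M-V/def2-TZVP//B3LYP-D3(BJ)/def2-SVP in the gas phase goes with the larger share of its change in bond order that B4-C7 has made at the transition state.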